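`CCC[CH2:2][CH2:6][N+:3](C)(C)[CH2-:5]`

We have three bonds on this board, H2-C5, H2-C2 and C6-N3, and we write them into the step as drawn: `CCC[CH2:2][CH2:6][N+:3](C)(C)[CH2-:5]>>C[N:3](C)[CH3:5].CCC[CH:2]=[CH2:6]`. Let us read the left side slowly. N3 carries the formal positive charge and holds two methyl groups, C5 and C6. C5 carries the formal negative charge. C6 is joined to C2, and C2 holds H2 and a propyl chain. Now the right side. H2-C5 is the new bond, H2-C2 breaks, and C6-N3 breaks. C2-C6 rises to a double bond, and N3 stands with three carbons and no formal charge.

As drawn, from left to right, this step is an alpha',beta elimination of a free ammonium ylide over five centres, the ylide carbon taking the beta hydrogen, giving an alkene and a tertiary amine.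

So we have one saddle point between these two sides, and we can put our questions on the board. How high is it? When one of us quotes the barrier of this saddle point, which number is meant? How far apart do the numbers from different levels lie, on one and the same set of structures?

We need a convention before we write down any energy: the level is ωB97M-V/def2-TZVP//B3LYP-D3(BJ)/def2-SVP in the gas phase and the energies are given in electronic energy, unless something else is named; a barrier is counted from the reactant at its lowest located minimum. For this step the calculation gives a 16.6 kcal/mol barrier in electronic energy above the reactant at its lowest located minimum at ωB97M-V/def2-TZVP//B3LYP-D3(BJ)/def2-SVP in the gas phase.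

That is one number for one saddle point. Now we put the other levels on the board next to it.

Keeping the structures of the saddle point and of the minima on both sides as B3LYP-D3(BJ)/def2-SVP gave them, the barrier in electronic energy above the reactant at its lowest located minimum in the gas phase is 6.6 kcal/mol at B3LYP-D3(BJ)/def2-SVP, 15.8 kcal/mol at M06-2X/def2-TZVP, 14.7 kcal/mol at ωB97X-D/6-311+G(d,p) and 16.6 kcal/mol at ωB97M-V/def2-TZVP.

We take the level that supplied the geometries as our reference and go through two of the others in turn. Against that reference, in electronic energy in the gas phase, the change from B3LYP-D3(BJ)/def2-SVP to M06-2X/def2-TZVP//B3LYP-D3(BJ)/def2-SVP raises the barrier, counted from the reactant at its lowest located minimum, by 9.2 kcal/mol. Likewise, in electronic energy in the gas phase, the change from B3LYP-D3(BJ)/def2-SVP to ωB97X-D/6-311+G(d,p)//B3LYP-D3(BJ)/def2-SVP raises the barrier, counted from the reactant at its lowest located minimum, by 8.1 kcal/mol.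

Where does the step lead? We close on the two ends of the path.

The step has a -46.4 kcal/mol reaction energy in electronic energy between the minima at the two ends of the path at B3LYP-D3(BJ)/def2-SVP in the gas phase.

The path has a -41.6 kcal/mol reaction energy in electronic energy between the minima at the two ends of the path at ωB97M-V/def2-TZVP//B3LYP-D3(BJ)/def2-SVP in the gas phase.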